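The ring of six atoms in which the bonds change stands at the saddle point of `C=[C:5]=[CH2:8].CC(O)[CH2:9][CH3:2]>>C=[CH:5][CH3:8].CC(O)[CH:9]=[CH2:2]`. A class here gathers steps in which the same bonds change; in this step two carbon-hydrogen bonds form, two carbon-hydrogen bonds break, a carbon-carbon single bond becomes a double bond and a carbon-carbon double bond becomes a single bond; its fellow members are steps that start from two molecules, from a public data set, recomputed here. The class takes in which changing bonds share an atom and leaves out all else in a structure; in size the members go up to 10 non-hydrogen atoms. The first reactant, `C=[C:5]=[CH2:8]`, is allene: three carbons in a row, joined by two double bonds. C5 is its central carbon and bears no hydrogen, and C8 is one of its two methylene ends. The second reactant, `[CH3:2][CH2:9]C(C)O`, is an alcohol, an open chain of four carbons with a hydroxyl group on the second. C2 is the terminal methyl carbon of its ethyl arm, bearing H2 and two other hydrogens. C9 is the methylene carbon bonded to C2; it bears H9 and one other hydrogen, and its remaining bond goes to the carbon that holds the hydroxyl group and a methyl group. Two hydrogens pass from the alcohol to the allene. The C2-H2 and C9-H9 bonds break, and the C8-H2 and C5-H9 bonds form. C9-C2 rises to a double bond, and C8-C5 drops to a single bond. New in `C=[CH:5][CH3:8]`, propene, are a methyl group at C8 and a hydrogen at C5; new in `[CH2:2]=[CH:9]C(C)O` is a terminal alkene spanning C9 and C2. Both barriers count from the separated molecules, at B3LYP-D3(BJ)/def2-SVP, with geometries and harmonic frequencies of that level, as ideal gases at 298.15 K and 1 atm each; in this class two molecules meet at the saddle point. A Gibbs free energy of activation adds to the electronic barrier the changes in zero-point energy, thermal enthalpy and, times minus the temperature, entropy. This step's barrier: 43.4 kcal/mol in electronic energy, 51.4 kcal/mol in free energy; the correction is +8.0 kcal/mol. +11.7 kcal/mol is the entropy term by itself: where two molecules moved and turned freely, one unit does so at the saddle point, and the rest has become vibration. +8.1 kcal/mol is the median correction over 74 of the class's steps, and +7.2 kcal/mol to +9.0 kcal/mol holds four in five of them; the step told here lies inside that range. The rule to carry over: electronic barrier plus 8.1 kcal/mol gives the barrier in free energy, within 0.9 kcal/mol for at least four in five counted steps. Here: 43.4 kcal/mol plus 8.1 kcal/mol makes 51.5 kcal/mol, against 51.4 kcal/mol computed: 0.1 kcal/mol apart, inside the margin. B3LYP-D3(BJ)/def2-SVP puts this step's electronic barrier too low: on the same geometries ωB97M-V/def2-TZVP gives 51.7 kcal/mol.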